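Which bonds have to be made and broken in `CC(=O)O[C:6]1=[CH:4][CH2:5]S[CH2:3]1>>CC(=O)O[c:6]1[cH:4][cH:5]s[cH:3]1.[H][H]`?

The step drawn here, read from left to right, is a loss of dihydrogen from a five-membered ring (a 1,4-elimination across the ring).

H5-H3 is the new bond on the product side, and it joins two hydrogens that start on separate carbons. H5-C5 and C3-H3 are gone on that side.

What are the molecules? The reactant, `CC(=O)O[C:6]1=[CH:4][CH2:5]S[CH2:3]1`, is a five-membered ring of sulfur and four carbons, with one ring double bond, C4-C6, and an acetoxy group on C6. The product side holds two molecules: `CC(=O)Oc1ccsc1`, a thiophene that carries the acetoxy group, and dihydrogen, `[H][H]`.

What stands at the reacting carbons? C5 and C3 are the two ring carbons bonded to sulfur, and each carries two hydrogens, with H5 on C5 and H3 on C3. The acetoxy group stands on C6, the ring neighbour of C3.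

What becomes of the ring bonds? With the thiophene drawn in alternating bonds, C5-C4 rises to a double bond, C6-C3 rises to a double bond, and C4-C6 drops to a single bond.

The two reaction energies told here are taken between the separate, relaxed molecules of the two sides, as the product side's energy less the reactant side's; geometries, harmonic frequencies and energies are all computed at B3LYP-D3(BJ)/def2-SVP in the gas phase; throughout this class one molecule becomes two; 298.15 K, every species an ideal gas at 1 atm.

The electronic reaction energy of this step, 18.0 kcal/mol, becomes 3.2 kcal/mol in free energy: the correction amounts to -14.8 kcal/mol.

-8.4 kcal/mol is the entropy term by itself: splitting one molecule into two trades vibration for translation and rotation; zero-point energy and thermal enthalpy make up the other -6.4 kcal/mol of the correction.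

Across all classes, over 8,144 computed steps in which one molecule becomes two (none larger than 24 non-hydrogen atoms), the middle one of the corrections is -15.1 kcal/mol; four in five stay between -17.1 kcal/mol and -13.3 kcal/mol; so a step of no known class is estimated by its electronic reaction energy less 15.1 kcal/mol, with 2.0 kcal/mol as the margin. That margin comes from the steps counted, most of which lose a small molecule, and does not hold for every class: many steps that split a molecule take off about 18 kcal/mol.

The 210 steps counted for this class have their median correction at -14.7 kcal/mol, and four in five of the corrections lie between -15.8 kcal/mol and -14.0 kcal/mol; the step told here stands inside that range.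

To estimate the reaction energy in free energy of a further step of this class, take 14.7 kcal/mol off its electronic reaction energy and allow 1.1 kcal/mol, as far as that range reaches from the median; it is the correction's spread that the margin measures: how accurate the reaction energy is at this level is another matter.

On this step, by the count of molecules alone, 18.0 kcal/mol less 15.1 kcal/mol gives 2.9 kcal/mol, 0.3 kcal/mol from the computed 3.2 kcal/mol: inside the count's margin of 2.0 kcal/mol.

By the class's rule the estimate is 18.0 kcal/mol less 14.7 kcal/mol, or 3.3 kcal/mol: a gap of 0.1 kcal/mol to the computed 3.2 kcal/mol, inside that rule's margin of 1.1 kcal/mol; the nearer estimate is the class's.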